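Study notes, one step: `CC(=O)OCc1cc[n:8][c:5]([N:9]=[N+:6]=[N-:1])c1>>CC(=O)OCc1cc[n:8]2[c:5](c1)[n:9][n:6][n:1]2`.

First impression: the forecaster thought that the lone pair of N8 would attack N1 and close the ring. As drawn, from left to right, this step is an azide-tetrazole ring closure.

Reading the drawing: a pyridine ring with the ring nitrogen N8 next to C5. C5 carries the azide chain N9, N6, N1, with a formal plus on N6 and a formal minus on N1. A methylene bearing the ester group stands para to N8 and meta to C5. N8-N1 is the new bond. No bond breaks in the drawing. The product has a five-membered ring fused to the six-membered one, and its formal charges are gone.

Now the route to the barrier. The forecaster judged that the methylene with its ester would be too remote to matter at either reacting nitrogen. It expected a barrier close to that of the parent azidopyridine. The forecaster reasoned that the azide would have to swing round from its most stable rotamer until N1 faced N8. It reasoned that this turn would cost some energy, and it expected a further cost from bending the nearly linear azide while N8 gave up part of its stake in the pyridine ring. The forecaster concluded that these two costs would add up to its barrier estimate.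

For the new bond, the forecaster pictured a long distance in the turned rotamer and a short one in the tetrazole. It reasoned that the transition state should lie at the distance where the bond order stands midway. The forecaster assumed that azide bending and charge shift would be about as far along as that bond, and it concluded that the transition state should be central.

Now the calculation, in the same sequence: barrier, new bond, then the position of the saddle along the path.

Convention for everything below: barriers are counted from the reactant at its lowest located minimum; unless something else is named they are given in electronic energy, in the gas phase, at ωB97M-V/def2-TZVP//B3LYP-D3(BJ)/def2-SVP. The closure has to clear a 19.9 kcal/mol barrier in electronic energy above the reactant at its lowest located minimum at ωB97M-V/def2-TZVP//B3LYP-D3(BJ)/def2-SVP in the gas phase. The blind forecast of 22.0 kcal/mol for the barrier in electronic energy above the reactant at its lowest located minimum at ωB97M-V/def2-TZVP//B3LYP-D3(BJ)/def2-SVP in the gas phase came out 2.1 kcal/mol too high. Across the whole step the calculation has a reaction energy in electronic energy between the separate, relaxed molecules of the two sides at ωB97M-V/def2-TZVP//B3LYP-D3(BJ)/def2-SVP in the gas phase that comes to -4.8 kcal/mol. The path runs in one stage.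

On to the geometry. The optimised structures have N8-N1 at 1.35 Å at the product end of the path and N8-N1 at 1.98 Å at the transition state. The forecast of 2.05 Å for N8-N1 came out 0.07 Å too long, which counts as a hit.

Last question: where the saddle lies. By bond order is meant the Wiberg bond order in the IAO basis, by charge the IAO charge, at B3LYP-D3(BJ)/def2-SVP. The two ends of the new bond are worth setting side by side, beginning with -0.32 e on N8 at the reactant end of the path against -0.19 e on N8 at the transition state. The partner atom shows -0.13 e on N1 at the reactant end of the path against -0.07 e on N1 at the transition state. The bonds at the saddle come with an N8-N1 bond order of 0.45, a C5-N9 bond order of 1.18 and an N6-N1 bond order of 2.09. N8-N1 has covered 37% of the way to its product bond order. The blind forecast that the transition state would be central does not hold: this is an early transition state.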